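`NC(=O)[CH:9]=[C:2]=O.[H][H]`

The bonds of this step change in a ring of four atoms at the saddle point: C9, C2, Ha and Hb. In `NC(=O)[CH:9]=[C:2]=O`, C9 carries a hydrogen and the carbonyl carbon of the amide group, and it is doubly bonded to C2, which is itself doubly bonded to oxygen. The partner, `[H][H]`, brings the Ha-Hb bond. In the step, Ha-Hb breaks, C9-Ha forms and C2-Hb forms, while C9-C2 drops to a single bond. The two hydrogen atoms thus end on neighbouring carbons, and the product `NC(=O)[CH2:9][CH:2]=O` keeps the amide group and has an aldehyde group at C2. The saddle point and the minima on both sides were optimised at B3LYP-D3(BJ)/def2-SVP. The levels M06-2X/def2-TZVP and ωB97M-V/def2-TZVP enter as single points on those same geometries. What does it take in energy to reach this saddle point from the separated molecules? How far does that number differ from one level to the next? In this account, energies are given in electronic energy at B3LYP-D3(BJ)/def2-SVP in the gas phase, unless something else is named, and a barrier is counted from the separated molecules. The shifts come first, in the order in which the two single-point levels were named. Going from B3LYP-D3(BJ)/def2-SVP to M06-2X/def2-TZVP//B3LYP-D3(BJ)/def2-SVP, in electronic energy in the gas phase, raises the barrier, counted from the separated molecules, by 4.9 kcal/mol. The second single-point level is next in line: going from B3LYP-D3(BJ)/def2-SVP to ωB97M-V/def2-TZVP//B3LYP-D3(BJ)/def2-SVP, in electronic energy in the gas phase, raises the barrier, counted from the separated molecules, by 3.4 kcal/mol. As for the height of the saddle point itself, the barrier in electronic energy above the separated molecules in the gas phase, always with the saddle point and the minima on both sides as optimised at B3LYP-D3(BJ)/def2-SVP, comes to 51.3 kcal/mol at B3LYP-D3(BJ)/def2-SVP, 56.1 kcal/mol at M06-2X/def2-TZVP and 54.7 kcal/mol at ωB97M-V/def2-TZVP.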